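`C[Si](C)(C)[C@H:1]1[C:3](=O)[CH:8]=[C:4]1c1ncco1>>C[Si](C)(C)/[CH:1]=[C:4](\c1ncco1)[CH:8]=[C:3]=O`

`C[Si](C)(C)[C@H:1]1[C:3](=O)[CH:8]=[C:4]1Br>>C[Si](C)(C)/[CH:1]=[C:4](\Br)[CH:8]=[C:3]=O`

As drawn, from left to right, either reaction is an electrocyclic ring opening of a cyclobutenone to a vinylketene.

The two structures differ in one place: the group on C4. The oxazol-2-yl member has an oxazol-2-yl group there, and the bromo member has a bromine atom. Each starting molecule is a four-membered carbon ring that holds a ketone and one carbon-carbon double bond. The oxazol-2-yl group is a five-membered ring of its own, with one oxygen and one nitrogen, and it comes through the reaction intact. Going round the four-membered ring of either member, C1 carries a trimethylsilyl group and one hydrogen, C3 is the carbonyl carbon, C8 carries one hydrogen, and C4 closes the ring back to C1. The bond changes are the same in both members. C3-C1 breaks, and no new bond forms between atoms that were apart. C3-C8 rises to a double bond, C4-C1 rises to a double bond, and C8-C4 drops to a single bond. C4 stands at neither end of the broken bond. It is bonded directly to C1, which is one end, and the changed group therefore sits next to the breaking bond. Each product is an open chain: C1 with its trimethylsilyl group, double-bonded to C4 with its oxazol-2-yl group or bromine atom, then C8, then C3 as the ketene carbon with its oxygen.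

Each structure is the one optimised in the gas phase, and the solvent model is laid on it by a single point; the barriers are told in electronic energy, all of them at B3LYP-D3(BJ)/def2-SVP; gaps of 1.0 kcal/mol or less are left uncalled; the two barriers have one kind of zero: the reactant at its lowest located minimum.

In the gas phase one finds a barrier of 24.9 kcal/mol for the oxazol-2-yl member and of 22.5 kcal/mol for the bromo member; the gap is 2.4 kcal/mol, and the lower barrier is the bromo member's.

In a conductor-like polarizable continuum model of toluene, the oxazol-2-yl member has a barrier of 25.7 kcal/mol and the bromo member one of 23.3 kcal/mol; between the two lies a gap of 2.4 kcal/mol, the bromo member being the lower.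

Set against the gas phase, the conductor-like model of toluene moves the oxazol-2-yl member's barrier by +0.8 kcal/mol and the bromo member's by +0.8 kcal/mol; the gap, the bromo member's barrier less the oxazol-2-yl member's, stays at -2.4 kcal/mol: no move, to the tenth.

Taking the counted pairs of the class together, 350 pairs of 307 reactions, the median size of a barrier's move is 0.8 kcal/mol, that of a gap's move 0.2 kcal/mol; 0.4 kcal/mol or less holds for eight of ten gaps; the order that is called in the gas phase, in 237 pairs, stands in the conductor-like model of toluene in 224, is turned round in none and is too close to call in 13; this pair is among those counted.

For a further pair of this class, the gap in the conductor-like model of toluene is usually found within 0.4 kcal/mol of the gap in the gas phase; a barrier by itself moves by 0.8 kcal/mol in the median, at least twice as far as a gap (0.2 kcal/mol); what is counted is how the change of medium carries through a pair, not the error of the continuum model.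

For this pair the gap's move is 0.0 kcal/mol: within the 0.4 kcal/mol of eight in ten; and the order stands: the lower barrier is the bromo member's in the gas phase and in the conductor-like model of toluene.

How often such an estimate holds was counted on some computed cases of the class; for further cases it may hold less often.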